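`O=[c:6]1[o:7][n:2][c:3](-[c:9]2cc(F)cc(F)c2)[o:8]1>>O=[C:6]=[O:7].Fc1cc(F)c[c:9]([N:2]=[C:3]=[O:8])c1`

`O=[c:6]1[o:7][n:2][c:3](-[c:9]2ccccn2)[o:8]1>>O=[C:6]=[O:7].c1cc[c:9]([N:2]=[C:3]=[O:8])nc1`

One class holds both reactions shown: taken from left to right as drawn, either one is a loss of carbon dioxide from a dioxazolone to an isocyanate (the Lossen type).

The 3,5-difluorophenyl member and the 2-pyridyl member share the same five-membered ring, which runs through C6, O7, N2, C3 and O8 and closes back onto C6. C6 bears an exocyclic oxygen, and C3 bears a six-membered ring through C9. One molecule stands on the left-hand side of each reaction. Two stand on the right-hand side: carbon dioxide, built from C6, O7 and the exocyclic oxygen, and the isocyanate, in which C9 carries the chain of N2, C3 and O8. The right-hand side has one new bond, C9-N2. Three bonds are gone: C9-C3, N2-O7 and C6-O8. C3-O8 rises to a double bond, and O7-C6 rises to a double bond. The one group that is changed is the six-membered ring containing C9, and C9 is itself an atom whose bonds change: the group stands on C3 on the left-hand side and on N2 on the right-hand side. In the 2-pyridyl member, the ring nitrogen is bonded directly to C9, next to that atom. In the 3,5-difluorophenyl member, the two fluorine atoms stand further off, each on a ring carbon separated from C9 by one other ring carbon.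

The four numbers rest on the structures optimised at B3LYP-D3(BJ)/def2-SVP; two reaction energies within 1.0 kcal/mol of each other are too close to call; otherwise the more negative one is named as the lower; right-hand side less left-hand side, taken between the separate, relaxed molecules of the two sides: that is either member's reaction energy; what is compared throughout is the electronic reaction energy in the gas phase. The 3,5-difluorophenyl member has a reaction energy of -42.1 kcal/mol at B3LYP-D3(BJ)/def2-SVP, the 2-pyridyl member one of -47.1 kcal/mol; the difference comes to 5.0 kcal/mol, and the lower value belongs to the 2-pyridyl member. At ωB97M-V/def2-TZVP the reaction energy of the 3,5-difluorophenyl member is -39.2 kcal/mol and that of the 2-pyridyl member -44.5 kcal/mol; the 2-pyridyl member's reaction energy is the lower of the two, by 5.3 kcal/mol. The difference, the 2-pyridyl member's reaction energy less the 3,5-difluorophenyl member's, is what a formal exchange would cost or give: the 2-pyridyl member's reaction forwards together with the 3,5-difluorophenyl member's backwards. As the level changes, the 3,5-difluorophenyl member's reaction energy shifts by +2.9 kcal/mol, the 2-pyridyl member's by +2.6 kcal/mol; with its sign, the difference is -5.0 kcal/mol before and -5.3 kcal/mol after the change, 0.3 kcal/mol apart. In this class, where 269 pairs of 190 reactions are counted, the median sizes are 3.2 kcal/mol for the shift of a reaction energy and 0.2 kcal/mol for the change of a difference; in eight pairs out of ten the change stays at 0.4 kcal/mol or less; for the 104 pairs that can be ranked at B3LYP-D3(BJ)/def2-SVP, the ranking at ωB97M-V/def2-TZVP is the same in 98, reversed in none and too close to call in 6; the pairs counted for the class include this pair. If a further pair from the class is to be judged, carry the difference at B3LYP-D3(BJ)/def2-SVP over unchanged; eight times out of ten the difference at ωB97M-V/def2-TZVP lies within 0.4 kcal/mol of that; the ranking is kept in 98 of 104 ranked pairs; for a single reaction energy the median shift is 3.2 kcal/mol: at least twice a difference's 0.2 kcal/mol; whether either level is right in itself, these counts do not say. Carried over unchanged, this pair's difference would be off by 0.3 kcal/mol, within the 0.4 kcal/mol allowed; the 2-pyridyl member stays the lower member, at B3LYP-D3(BJ)/def2-SVP and at ωB97M-V/def2-TZVP.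

How often such an estimate holds was counted on some computed cases of the class; for further cases it may hold less often.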